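`FC(F)CC[S@@H+:2][SiH2-:7]`

Si7-H2 is the new bond to be made and S2-H2 the bond to be broken in `FC(F)CC[S@@H+:2][SiH2-:7]>>FC(F)CC[S:2][SiH3:7]`. As drawn, from left to right, this step is a shift of a hydrogen from sulfur to silicon in the Lewis adduct of a silylene with a single thiol molecule, the second half of the insertion into the S-H bond, computed in the gas phase. The left side is `FC(F)CC[SH+:2][SiH2-:7]`, a single molecule that carries two formal charges, plus on S2 and minus on Si7. S2 has three partners as drawn: H2, Si7 and the methylene end of a three-carbon chain, whose other end bears two fluorine atoms on one carbon. Si7 has S2 and two hydrogens as its partners. The right side is `FC(F)CC[S:2][SiH3:7]`, a neutral molecule with a formal charge on neither S2 nor Si7. S2 here has two partners, Si7 and the methylene end of the chain. Si7 has four partners, S2 and three hydrogens, and H2 is one of those three. One set of geometries, optimised at B3LYP-D3(BJ)/def2-SVP, serves both levels; electronic energies in the gas phase are used throughout; a reaction energy is the difference between the reactant and the product, each at its lowest located minimum. From B3LYP-D3(BJ)/def2-SVP to ωB97M-V/def2-TZVP this step's reaction energy goes from -44.4 kcal/mol to -45.5 kcal/mol; that is a shift of -1.1 kcal/mol. For this class (141 counted steps), shifts run from -2.5 kcal/mol to -0.9 kcal/mol in eight cases of ten, with a median of -1.7 kcal/mol; this step, one of those counted, lies inside that span. Given a further step of the class, take 1.7 kcal/mol off the value at B3LYP-D3(BJ)/def2-SVP, and the result estimates that step's reaction energy at ωB97M-V/def2-TZVP; 0.8 kcal/mol is the margin (how far that span reaches from its median); such a margin covers the move from one level to the other and says nothing of the error left at the second. For this step the rule yields -44.4 kcal/mol less 1.7 kcal/mol, that is -46.1 kcal/mol; the value computed at ωB97M-V/def2-TZVP is -45.5 kcal/mol, a gap of 0.6 kcal/mol, inside the margin; without the median shift the two values lie 1.1 kcal/mol apart.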